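Bonds to make and break, by their labels, in `Fc1ccccc1[C:4]#[N+:6][S-:7].FC(F)[C:1]#[CH:2]>>Fc1ccccc1-[c:4]1[n:6][s:7][c:1](C(F)F)[cH:2]1`: C4-C2 and S7-C1 are the new ones, and no atom leaves. The step drawn here, read from left to right, is a 1,3-dipolar cycloaddition of a nitrile sulfide to an alkyne.

Left side, the nitrile sulfide `Fc1ccccc1[C:4]#[N+:6][S-:7]`. Its reacting chain runs C4, N6, S7: C4 is triple-bonded to N6, N6 carries the formal plus charge, and S7, at the end of the chain, carries the formal minus charge. C4 also bears an aryl group, a benzene ring with fluorine on the carbon next to the point of attachment. The partner is the alkyne `[CH:2]#[C:1]C(F)F`, with C1 and C2 as its triple-bonded carbons. C2 is the terminal carbon and bears one hydrogen; C1 bears the difluoromethyl group.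

Right side, one neutral molecule, `Fc1ccccc1-[c:4]1[cH:2][c:1](C(F)F)[s:7][n:6]1`, with both formal charges gone. It contains a five-membered ring, an isothiazole. Read round, this ring runs C4, N6, S7, C1, C2 and back to C4. The new bond C4-C2 joins the former nitrile carbon to the hydrogen-bearing end of the alkyne, and the new bond S7-C1 joins sulfur to the alkyne carbon with the difluoromethyl group. C4-N6 and C2-C1, each drawn triple on the left, are ring bonds on the right. The aryl group and the difluoromethyl group stand on the two ring carbons flanking C2.

The comparison is of electronic energies in the gas phase; each reaction energy is taken between the separate, relaxed molecules of the two sides; one set of geometries, optimised at B3LYP-D3(BJ)/def2-SVP, serves both levels. For this step the calculation gives a reaction energy of -84.4 kcal/mol at B3LYP-D3(BJ)/def2-SVP and of -90.6 kcal/mol at ωB97M-V/def2-TZVP: the reaction energy shifts by -6.2 kcal/mol. In this class, with 396 steps counted, the median shift is -6.5 kcal/mol and eight of ten fall between -8.3 kcal/mol and -4.7 kcal/mol; this step is among those counted and lies inside that span. For a further step of this class, its reaction energy at B3LYP-D3(BJ)/def2-SVP less 6.5 kcal/mol stands for the one at ωB97M-V/def2-TZVP, usually to within 1.8 kcal/mol, as far as that span reaches from the median; the margin tells how well the one level can stand in for the other in this class, not how accurate either is. For this step the rule yields -84.4 kcal/mol less 6.5 kcal/mol, that is -90.9 kcal/mol; the calculation at ωB97M-V/def2-TZVP has -90.6 kcal/mol; the difference, 0.3 kcal/mol, is inside the margin.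

How often such an estimate holds was counted on some computed cases of the class; for further cases it may hold less often.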